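`CC(C)[N:4]([C:6](C)=[O:7])[Si:1](C)(C)C`

N4 of the silylated amide `CC(C)[N:4]([C:6](C)=[O:7])[Si:1](C)(C)C` carries three groups: an isopropyl group, a trimethylsilyl group bound through Si1, and an acetyl group bound through its carbonyl carbon C6, which holds a methyl group and the doubly bonded oxygen O7. On the other side of the arrow stands the silyl imidate `CC(C)/[N:4]=[C:6](\C)[O:7][Si:1](C)(C)C`. As drawn, from left to right, this step is a 1,3-shift of a silyl group from nitrogen to oxygen. The two structures are isomers, both neutral and both open-chain. In the reactant, O7 is a terminal atom with one neighbour, C6, while N4 has three neighbours. In the product, O7 has two neighbours, C6 and Si1, and N4 has two, C6 and the central carbon of the isopropyl group. The new bond on the product side is Si1-O7, and Si1-N4 is gone. Si1 passes from N4 to O7 with its three methyl groups attached. N4-C6 rises to a double bond, and C6-O7 drops to a single bond. As drawn, the isopropyl group on N4 and the methyl group on C6 lie on one side of that new double bond, with the silyloxy group on O7 across from the isopropyl group.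

All energies are electronic energies in the gas phase; one set of geometries, optimised at B3LYP-D3(BJ)/def2-SVP, serves both levels; reaction energies are differences between the reactant and the product, each at its lowest located minimum. This step's reaction energy is -2.5 kcal/mol at M06-2X/def2-TZVP and -1.7 kcal/mol at ωB97M-V/def2-TZVP, a shift of +0.8 kcal/mol. Over 198 counted steps of this class, the median shift is +0.9 kcal/mol, with eight of ten between +0.5 kcal/mol and +1.4 kcal/mol; this step, one of those counted, lies inside that span. For a further step in this class, the estimate of the reaction energy at ωB97M-V/def2-TZVP is the value at M06-2X/def2-TZVP plus 0.9 kcal/mol, give or take 0.5 kcal/mol, as far as that span reaches from the median; what the margin covers is the shift's spread among the counted steps, not the error of either level. For this step the rule yields -2.5 kcal/mol plus 0.9 kcal/mol, that is -1.6 kcal/mol, against -1.7 kcal/mol at ωB97M-V/def2-TZVP; 0.1 kcal/mol apart, inside the margin.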